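Student: If all I have is the drawing of this four-membered lactone, how close can I get to its barrier and its transition state?

Tutor: Start with what the forecaster could see, and what it could not. It saw the structures, the bonds that change, the level and the medium, and it saw no number of the calculation. The step as drawn is `COC(=O)[C@H:4]1[CH2:7][C:1](=O)[O:3]1>>COC(=O)[CH:4]=[O:3].O=[C:1]=[CH2:7]`.

The step drawn here, read from left to right, is a [2+2] cycloreversion of a beta-lactone to a ketene and a carbonyl compound.

Read the drawing slowly. The reactant ring has four atoms: O3, C1, C7 and C4. C1 carries the carbonyl oxygen of the ring, C7 is a methylene, and C4 bears a hydrogen and the ester group. Two bonds break, C7-C4 and O3-C1. C4 and O3 end up in `COC(=O)[CH:4]=[O:3]`, and C1 and C7 end up in `[CH2:7]=[C:1]=O`. C4-O3 rises to a double bond, and C7-C1 rises to a double bond.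

Now the reasoning from those structures alone. The forecaster reasoned that the ester group on C4 would disfavour any buildup of positive charge on that carbon. It expected the charge separation to be spread, with a partial negative charge on O3 that C4 and its ester could stabilise. The forecaster concluded that both ring bonds should be stretched at the saddle point, and it expected O3-C1 to be the longer of the two. The forecaster pictured the transition state as central because both bonds should be stretched by then. The forecaster argued that opening the four-membered ring should help the step, but it judged that making a ketene should cost energy. The forecaster inferred a barrier height from those two terms.

Now the calculation, one item at a time, beginning with the ring bonds. The calculated reactant has C7-C4 measuring 1.54 Å at the reactant end of the path and O3-C1 measuring 1.37 Å. The optimised saddle point has C7-C4 measuring 2.19 Å at the transition state. The forecast of 2.05 Å for C7-C4 is 0.14 Å shorter than the calculated value and counts as a hit. The same structure has O3-C1 measuring 1.88 Å. For that bond, the forecast of 2.20 Å for O3-C1 is 0.32 Å longer than the calculated value. The guess that O3-C1 would be the longer of the two does not hold: C7-C4 is longer at the saddle point.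

The next question is how high the climb is. Barriers are counted from the minimum at the reactant end of the path; unless something else is named they are given in electronic energy with zero-point energy, in the gas phase, at ωB97M-V/def2-TZVP//B3LYP-D3(BJ)/def2-SVP. The calculation gives a 55.5 kcal/mol barrier in electronic energy with zero-point energy above the minimum at the reactant end of the path at ωB97M-V/def2-TZVP//B3LYP-D3(BJ)/def2-SVP in the gas phase. The blind forecast of 43.0 kcal/mol for the barrier in electronic energy with zero-point energy above the minimum at the reactant end of the path at ωB97M-V/def2-TZVP//B3LYP-D3(BJ)/def2-SVP in the gas phase lies 12.5 kcal/mol under the calculated value. For the whole step, the calculation reports a reaction energy in electronic energy with zero-point energy between the minima at the two ends of the path at ωB97M-V/def2-TZVP//B3LYP-D3(BJ)/def2-SVP in the gas phase that comes to 26.2 kcal/mol.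

How far have the bonds come at the top of that climb? Charges are IAO charges and bond orders are Wiberg bond orders in the IAO basis, at B3LYP-D3(BJ)/def2-SVP. At the saddle point the ring bonds that break carry a bond order of 0.36 for C7-C4 at the transition state and a bond order of 0.37 for O3-C1. The other two ring bonds carry a bond order of 1.35 for C7-C1 and a bond order of 1.44 for C4-O3. C7-C4 stands at 63% of its change in bond order, and O3-C1 stands at 65% of its change in bond order. O3-C1 and C7-C4 are about equally far along at the transition state. The two breaking bonds have made 64% of their change in bond order on average at the transition state. The computed structure also has a synchronicity of 0.99 at the transition state. The path has a single stage. Concerning the position of the saddle point on the path, the blind forecast that the transition state would be central does not hold: the saddle point is late.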